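All four paths share their starting structures, the diene `C/[CH:7]=[CH:1]/[CH:5]=[CH2:2]` and the dienophile `C[C:3]1=[CH:9]CCC1=O`. The diene holds its two double bonds at C1-C7 and C2-C5, linked by the single bond C5-C1; a methyl group stands on C7, and C2 is a methylene end. The dienophile is a five-membered ring with a ketone carbonyl. Its double bond is C3-C9: C3 carries a methyl group and is joined to the carbonyl carbon, and C9 carries a hydrogen. Every path makes two new carbon-carbon bonds from the diene's outer carbons, C2 and C7, to C3 and C9, and the reacting atoms form a ring of six atoms. In the same step, C5-C1 rises to a double bond, while C1-C7, C2-C5 and C3-C9 each drops to a single bond.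

The paths part over two choices. One is the connection. The ortho connection joins C2 to C9 and C7 to C3: `C/[CH:7]=[CH:1]/[CH:5]=[CH2:2].C[C:3]1=[CH:9]CCC1=O>>C[C@@H:7]1[CH:1]=[CH:5][CH2:2][C@@H:9]2CCC(=O)[C@:3]12C`. The meta connection joins C2 to C3 and C7 to C9: `C/[CH:7]=[CH:1]/[CH:5]=[CH2:2].C[C:3]1=[CH:9]CCC1=O>>C[C@H:7]1[CH:1]=[CH:5][CH2:2][C@@:3]2(C)C(=O)CC[C@@H:9]12`. The other choice leaves the bonds as they are and goes by name: endo, where the rest of the dienophile's ring, the ring that holds C3 and C9, points towards the diene's inner carbons C5 and C1, and exo, where it points away from them. Four paths result: endo ortho, exo ortho, exo meta and endo meta. Which of the two new bonds has come further at each transition state? How evenly do they form? How high is each barrier, and how do the four stand to one another?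

Lengths come with a second measure, the progress of the two new bonds: bond orders are Wiberg bond orders in the IAO basis, at B3LYP-D3(BJ)/def2-SVP. The optimised saddle points of the ortho connection have 1.99 Å for C2-C9 and 2.68 Å for C7-C3 at the transition state of the endo ortho path; on average the two forming bonds stand at 35% of their change in bond order. The exo partner has 2.02 Å for C2-C9 and 2.58 Å for C7-C3 at the transition state of the exo ortho path; on average the two forming bonds stand at 37% of their change in bond order. The meta connection has 2.37 Å for C2-C3 and 2.12 Å for C7-C9 at the transition state of the endo meta path; on average the two forming bonds stand at 36% of their change in bond order. Its exo partner comes to 2.33 Å for C2-C3 and 2.15 Å for C7-C9 at the transition state of the exo meta path; on average the two forming bonds stand at 37% of their change in bond order.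

The barriers come next. Here the level is ωB97M-V/def2-TZVP//B3LYP-D3(BJ)/def2-SVP in the gas phase, energies are told in electronic energy and a barrier is measured from the separated molecules, save where something else is named. The calculation arranges the four paths as follows, in rising order of the barrier in electronic energy above the separated molecules at ωB97M-V/def2-TZVP//B3LYP-D3(BJ)/def2-SVP in the gas phase: the endo ortho path, 19.6 kcal/mol, and the exo ortho path, 20.6 kcal/mol, about the same; the endo meta path, 21.8 kcal/mol, and the exo meta path, 22.5 kcal/mol, about the same. Within the ortho connection, the barrier in electronic energy above the separated molecules at ωB97M-V/def2-TZVP//B3LYP-D3(BJ)/def2-SVP in the gas phase of the exo ortho path and that of the endo ortho path lie 0.9 kcal/mol apart, which counts as about the same. The endo ortho path and the exo ortho path lie too close to name a winner. Between the two endo paths, the barrier in electronic energy above the separated molecules at ωB97M-V/def2-TZVP//B3LYP-D3(BJ)/def2-SVP in the gas phase of the endo ortho path lies 2.2 kcal/mol below that of the endo meta path. Across both choices, the barrier in electronic energy above the separated molecules at ωB97M-V/def2-TZVP//B3LYP-D3(BJ)/def2-SVP in the gas phase of the exo meta path lies 2.9 kcal/mol above that of the endo ortho path. The four paths span a range of 2.9 kcal/mol between the lowest and the highest value of the barrier in electronic energy above the separated molecules at ωB97M-V/def2-TZVP//B3LYP-D3(BJ)/def2-SVP in the gas phase in the series.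

What sets the transition states apart? Take the new bonds of each path in turn. At the transition state of the endo ortho path, C7-C3 is less advanced than C2-C9. At the transition state of the exo ortho path, C7-C3 is less advanced than C2-C9. At the transition state of the endo meta path, C2-C3 is less advanced than C7-C9. C2-C3 at the transition state of the exo meta path, 2.33 Å, is longer than C7-C9, 2.15 Å. How evenly do the pairs of bonds form? In rising order of the synchronicity at the transition state: the endo ortho path, 0.56; the exo ortho path, 0.64; the endo meta path, 0.79; the exo meta path, 0.85. Where on the path do the saddle points stand? The transition state is early in all four paths.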